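What stands on the reacting atoms? In the azide `COC[N:9]=[N+:3]=[N-:8]` the substituted nitrogen N9 carries a methoxymethyl group, N3 is the central nitrogen, and N8 is the free end. In the alkyne `C[C:7]#[C:2]Br` C7 bears a methyl group and C2 bears the bromine. To reach `COC[n:9]1[n:3][n:8][c:7](C)[c:2]1Br`, N9-C2 forms and N8-C7 forms, so a five-membered ring closes with the bromine-bearing carbon next to the substituted nitrogen.

What would one say of the energies from the drawing alone? The forecaster reasoned that the methoxymethyl group would do almost nothing to the barrier. It reasoned that an alkyne substituted at both ends should react less readily than a terminal one, and that neither methyl nor bromine would help it much. The barrier was therefore expected to lie a little above that of a plain terminal alkyne. For the reaction energy, the forecaster argued that two pi bonds would be traded for two sigma bonds in a new heteroaromatic ring, so that a strongly negative value should result.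

Before any number can be weighed, its convention has to be known: energies are given in electronic energy at ωB97M-V/def2-TZVP//B3LYP-D3(BJ)/def2-SVP in the gas phase, unless something else is named, and a barrier is counted from the separated molecules. How high is the saddle point, then? For this ring closure the calculation finds a barrier of 19.9 kcal/mol in electronic energy above the separated molecules at ωB97M-V/def2-TZVP//B3LYP-D3(BJ)/def2-SVP in the gas phase. The blind forecast of 26.0 kcal/mol for the barrier in electronic energy above the separated molecules at ωB97M-V/def2-TZVP//B3LYP-D3(BJ)/def2-SVP in the gas phase lies 6.1 kcal/mol over the calculated value. The product side comes out with a -76.1 kcal/mol reaction energy in electronic energy between the separate, relaxed molecules of the two sides at ωB97M-V/def2-TZVP//B3LYP-D3(BJ)/def2-SVP in the gas phase. On the energy of reaction, the blind forecast of -55.0 kcal/mol for the reaction energy in electronic energy between the separate, relaxed molecules of the two sides at ωB97M-V/def2-TZVP//B3LYP-D3(BJ)/def2-SVP in the gas phase lies 21.1 kcal/mol over the calculated value.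

Is that one barrier the only number this saddle point can carry? With the geometries kept fixed, the barrier in electronic energy above the separated molecules in the gas phase, always with the saddle point and the minima on both sides as optimised at B3LYP-D3(BJ)/def2-SVP, comes to 14.3 kcal/mol at B3LYP-D3(BJ)/def2-SVP, 13.3 kcal/mol at B3LYP-D3(BJ)/6-31G(d), 18.1 kcal/mol at B3LYP-D3(BJ)/def2-TZVP, 17.9 kcal/mol at PBE0-D3(BJ)/def2-TZVP and 19.9 kcal/mol at ωB97M-V/def2-TZVP. What does each change amount to against the geometry's own level? For the other small basis, in electronic energy in the gas phase, the change from B3LYP-D3(BJ)/def2-SVP to B3LYP-D3(BJ)/6-31G(d)//B3LYP-D3(BJ)/def2-SVP moves the barrier, counted from the separated molecules, by 1.0 kcal/mol, which counts as about the same. With the same functional, in electronic energy in the gas phase, the change from B3LYP-D3(BJ)/def2-SVP to B3LYP-D3(BJ)/def2-TZVP//B3LYP-D3(BJ)/def2-SVP raises the barrier, counted from the separated molecules, by 3.8 kcal/mol. With the other functional, in electronic energy in the gas phase, the change from B3LYP-D3(BJ)/def2-SVP to PBE0-D3(BJ)/def2-TZVP//B3LYP-D3(BJ)/def2-SVP raises the barrier, counted from the separated molecules, by 3.7 kcal/mol.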